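`FC(F)(F)/[CH:7]=[CH:4]/[CH:2]=[CH2:1].Brc1ccc(C[CH:3]=[O:9])cc1`

A trifluoromethyl group sits on C7 of the diene `FC(F)(F)/[CH:7]=[CH:4]/[CH:2]=[CH2:1]`, and the other end of the diene, C1, is a methylene end. The aldehyde `Brc1ccc(C[CH:3]=[O:9])cc1` has a methylene on its carbonyl carbon C3, and that methylene bears the 4-bromophenyl group. In the aldehyde `CN(C)C(=O)C[CH:3]=[O:9]` the same methylene bears a dimethylcarbamoyl group.

What happens to these molecules? The two reactions are `FC(F)(F)/[CH:7]=[CH:4]/[CH:2]=[CH2:1].Brc1ccc(C[CH:3]=[O:9])cc1>>FC(F)(F)[C@H:7]1[CH:4]=[CH:2][CH2:1][O:9][C@H:3]1Cc1ccc(Br)cc1` and `FC(F)(F)/[CH:7]=[CH:4]/[CH:2]=[CH2:1].CN(C)C(=O)C[CH:3]=[O:9]>>CN(C)C(=O)C[C@@H:3]1[C@H:7](C(F)(F)F)[CH:4]=[CH:2][CH2:1][O:9]1`. Two bonds form, C7-C3 and C1-O9, and a ring of six atoms closes. The one change sits on the methylene next to C3; no bond to that methylene is made or broken.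

What does a change in that position do to the barrier? How do the two new bonds stand at each transition state? Where does each reaction end? The barrier comes up for answer here, and the level is ωB97M-V/def2-TZVP//B3LYP-D3(BJ)/def2-SVP in the gas phase, the energies are given in electronic energy and a barrier is counted from the separated molecules, unless something else is named. From the dimethylcarbamoyl member to the 4-bromophenyl member the barrier in electronic energy above the separated molecules at ωB97M-V/def2-TZVP//B3LYP-D3(BJ)/def2-SVP in the gas phase goes down by 3.0 kcal/mol, from 25.2 kcal/mol to 22.2 kcal/mol.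

What do the two transition states look like? Each is endo. The change sits next to C3. The bond to ask about next is C7-C3, and then C1-O9. For the progress of these bonds, by bond order is meant the Wiberg bond order in the IAO basis, at B3LYP-D3(BJ)/def2-SVP. The two members are about the same in the C7-C3 distance, the C1-O9 distance, the mean share of their change in bond order that the two forming bonds have made and the synchronicity, all at the transition state.

Where on the path does the saddle point stand in each member? The transition state is central in both members.

Where does each reaction end? The products are `FC(F)(F)[C@H:7]1[CH:4]=[CH:2][CH2:1][O:9][C@H:3]1Cc1ccc(Br)cc1` and `CN(C)C(=O)C[C@@H:3]1[C@H:7](C(F)(F)F)[CH:4]=[CH:2][CH2:1][O:9]1`. In each, C4-C2 rises to a double bond and C1-C2, C4-C7 and C3-O9 drop to single bonds. The energy of the whole step comes next: the reaction energy in electronic energy between the separate, relaxed molecules of the two sides at ωB97M-V/def2-TZVP//B3LYP-D3(BJ)/def2-SVP in the gas phase for the 4-bromophenyl member, -27.0 kcal/mol, is higher than that for the dimethylcarbamoyl member, -30.0 kcal/mol.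

One look remains, back at the barrier, this time with the method that gave the geometries: the barrier in electronic energy above the separated molecules at B3LYP-D3(BJ)/def2-SVP in the gas phase for the dimethylcarbamoyl member, 18.8 kcal/mol, is higher than that for the 4-bromophenyl member, 14.8 kcal/mol.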